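`C[C:8](=[O:3])/[CH:5]=[CH:7]/C(F)(F)F.C[C:9](c1ccco1)=[CH2:6]`

Notes to self: one saddle point, several barriers. C7 carries the trifluoromethyl group, C5 bears only a hydrogen and links C7 to C8, and C8 holds a methyl group and the carbonyl oxygen O3. On the other molecule, C9 holds a methyl group and a furan ring, while C6 is a bare methylene end.

Drawn out, the step is `C[C:8](=[O:3])/[CH:5]=[CH:7]/C(F)(F)F.C[C:9](c1ccco1)=[CH2:6]>>C[C:8]1=[CH:5][C@@H:7](C(F)(F)F)[CH2:6][C@:9](C)(c2ccco2)[O:3]1`.

As drawn, from left to right, this step is a hetero-Diels-Alder reaction of a heterodiene with an alkene.

Two bonds form, C7-C6 and O3-C9. C8-O3, C7-C5 and C6-C9 each drop to a single bond, and C5-C8 rises to a double bond. At the transition state the reacting atoms form a ring of six atoms, and the shape is endo. Endo and exo go by the alkene's methyl group here, and not by its aryl group.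

What would one expect from the structures alone? The forecaster reasoned that the trifluoromethyl group would lower the unoccupied orbital of the conjugated system. It reasoned that the methyl group and the furan ring would raise the occupied orbital of the alkene. The forecaster expected that match to keep the barrier beneath that of an unactivated cycloaddition, but it expected the new tetrasubstituted carbon at C9 to push the barrier back up. For the overall energy, the forecaster reasoned that two pi bonds would be traded for two sigma bonds, so the ring closure should be strongly favourable. It thought the lost conjugation between furan ring and alkene would take some of that back, and it thought the quaternary center would do the same.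

Now the energies. Unless something else is named, an energy here is an electronic energy at ωB97M-V/def2-TZVP on geometries from B3LYP-D3(BJ)/def2-SVP in the gas phase and a barrier is counted from the separated molecules. The saddle point of this step comes out with a 19.6 kcal/mol barrier at ωB97M-V/def2-TZVP//B3LYP-D3(BJ)/def2-SVP in the gas phase, in electronic energy, above the separated molecules. The blind forecast of 17.0 kcal/mol for the barrier in electronic energy above the separated molecules at ωB97M-V/def2-TZVP//B3LYP-D3(BJ)/def2-SVP in the gas phase turned out 2.6 kcal/mol too low.

Going on from that bare number, next comes a 20.6 kcal/mol barrier at ωB97M-V/def2-TZVP//B3LYP-D3(BJ)/def2-SVP in the gas phase, in electronic energy with zero-point energy, above the separated molecules. After it stands a 20.2 kcal/mol barrier at ωB97M-V/def2-TZVP//B3LYP-D3(BJ)/def2-SVP in the gas phase, in enthalpy, above the separated molecules. The free energy of activation is the free-energy difference between the saddle point and the separated molecules at a given temperature and standard state, the quantity that enters a rate expression. The step to that kind of energy brings a 33.6 kcal/mol barrier at ωB97M-V/def2-TZVP//B3LYP-D3(BJ)/def2-SVP in the gas phase, in free energy (harmonic, 1 atm), above the separated molecules. Treating the low modes differently gives a 35.0 kcal/mol barrier at ωB97M-V/def2-TZVP//B3LYP-D3(BJ)/def2-SVP in the gas phase, in free energy (low modes after Grimme, 1 atm), above the separated molecules. Changing the standard state yields a 31.7 kcal/mol barrier at ωB97M-V/def2-TZVP//B3LYP-D3(BJ)/def2-SVP in the gas phase, in free energy (harmonic, 1 M), above the separated molecules, and the same change with the low modes treated that way yields a 33.1 kcal/mol barrier at ωB97M-V/def2-TZVP//B3LYP-D3(BJ)/def2-SVP in the gas phase, in free energy (low modes after Grimme, 1 M), above the separated molecules.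

On to the level of theory. Keeping the structures of the saddle point and of the minima on both sides as B3LYP-D3(BJ)/def2-SVP gave them, the barrier in electronic energy above the separated molecules in the gas phase is 10.3 kcal/mol at B3LYP-D3(BJ)/def2-SVP, 19.4 kcal/mol at B3LYP/6-31G(d), 14.9 kcal/mol at B3LYP-D3(BJ)/def2-TZVP, 16.0 kcal/mol at M06-2X/6-311+G(d,p) and 19.6 kcal/mol at ωB97M-V/def2-TZVP. Taking the shifts one at a time, with B3LYP-D3(BJ)/def2-SVP as the reference, B3LYP/6-31G(d)//B3LYP-D3(BJ)/def2-SVP gives a barrier, counted from the separated molecules, that is 9.1 kcal/mol higher, in electronic energy in the gas phase. Next, with B3LYP-D3(BJ)/def2-SVP as the reference, B3LYP-D3(BJ)/def2-TZVP//B3LYP-D3(BJ)/def2-SVP gives a barrier, counted from the separated molecules, that is 4.6 kcal/mol higher, in electronic energy in the gas phase. Last, with B3LYP-D3(BJ)/def2-SVP as the reference, M06-2X/6-311+G(d,p)//B3LYP-D3(BJ)/def2-SVP gives a barrier, counted from the separated molecules, that is 5.7 kcal/mol higher, in electronic energy in the gas phase.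

Where does the step lead? The step shows a -20.9 kcal/mol reaction energy at B3LYP-D3(BJ)/def2-SVP in the gas phase, in electronic energy, between the minima at the two ends of the path. The same path shows a -24.4 kcal/mol reaction energy at ωB97M-V/def2-TZVP//B3LYP-D3(BJ)/def2-SVP in the gas phase, in electronic energy, between the minima at the two ends of the path. The two sides show a -34.1 kcal/mol reaction energy at ωB97M-V/def2-TZVP//B3LYP-D3(BJ)/def2-SVP in the gas phase, in electronic energy, between the separate, relaxed molecules of the two sides. On the overall energy, the blind forecast of -28.0 kcal/mol for the reaction energy in electronic energy between the separate, relaxed molecules of the two sides at ωB97M-V/def2-TZVP//B3LYP-D3(BJ)/def2-SVP in the gas phase turned out 6.1 kcal/mol too high.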